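`O=[C:4]=[CH:1]F.CCC[CH:7]=[O:2]`

I start with the one change: the fluoro member carries fluorine on C1, the chloro member carries chlorine there, and nothing else differs. The fluoro member starts from `O=C=CF`, the chloro member from `O=C=CCl`, and each meets the aldehyde `CCCC=O`. I write out one case in full: `O=[C:4]=[CH:1]F.CCC[CH:7]=[O:2]>>CCC[C@H:7]1[C@H:1](F)[C:4](=O)[O:2]1`.

Now I read the bonds. Two bonds form: C1-C7 and C4-O2. C1-C4 drops to a single bond. C7-O2 drops to a single bond too. The product `CCC[C@@H:7]1[O:2][C:4](=O)[C@H:1]1F` holds a ring of four atoms. The group therefore sits directly on an atom that gains a bond, and C4, another ring carbon that gains one, is its neighbour.

That leaves me with three questions. How far does the swap move the barrier? Does it touch the two new bonds alike? What happens to the charge on the atom bearing the group?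

I take the barrier now. Unless something else is named, an energy here is an electronic energy at ωB97M-V/def2-TZVP on geometries from B3LYP-D3(BJ)/def2-SVP in the gas phase, and a barrier is counted from the separated molecules. For the swap itself, going from the fluoro member to the chloro member raises the barrier in electronic energy above the separated molecules at ωB97M-V/def2-TZVP//B3LYP-D3(BJ)/def2-SVP in the gas phase by 5.2 kcal/mol, from 12.0 kcal/mol to 17.2 kcal/mol.

Next I open up the two transition states. By bond order is meant the Wiberg bond order in the IAO basis, by charge the IAO charge, at B3LYP-D3(BJ)/def2-SVP. On their position along the path, the transition state is early in both members.

I begin with C1-C7, the new bond at the changed atom. The two members are about the same in the share of its change in bond order that C1-C7 has made, the charge on C7 and the charge on O2, all at the transition state.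

Now the other new bond, C4-O2. The share of its change in bond order that C4-O2 has made at the transition state of the fluoro member, 40%, is smaller than that at the transition state of the chloro member, 49%.

I go back to the carbon bearing the group. What charge does C1 carry? The charge on C1 at the transition state of the chloro member, -0.35 e, is more negative than that at the transition state of the fluoro member, -0.05 e.

Its neighbour is next. What does C4, the carbon taking up O2, carry? The charge on C4 at the transition state of the chloro member, 0.44 e, is more positive than that at the transition state of the fluoro member, 0.41 e.

That settles the saddle points, and I move to the end of the step, the closed ring. The reaction energy in electronic energy between the separate, relaxed molecules of the two sides at ωB97M-V/def2-TZVP//B3LYP-D3(BJ)/def2-SVP in the gas phase for the chloro member, -38.2 kcal/mol, is higher than that for the fluoro member, -45.2 kcal/mol.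

One check remains. Does the order of the two barriers hang on the level of theory? I set the geometry's own level beside the earlier figures: the barrier in electronic energy above the separated molecules at B3LYP-D3(BJ)/def2-SVP in the gas phase for the fluoro member, 8.3 kcal/mol, is lower than that for the chloro member, 12.9 kcal/mol.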